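Let us begin with what the forecaster could see, and what not. It had the two drawn structures, the open chain `[H]/[N:5]=[CH:3]/[N:7]=[CH2:6]` and the ring `[N:7]1=[CH:3][NH:5][CH2:6]1`, together with the list of bonds that change and the question that was put. It had no number of any kind.

We can read the same drawing ourselves. The chain runs N5, C3, N7, C6, with a double bond at each end of it. N5 carries one hydrogen, C3 carries one, and the methylene end C6 carries two. In the product C6-N5 is a new bond, so a ring of four atoms closes. C6-N7 drops to a single bond. C3-N5 drops to a single bond as well, and C3-N7 rises to a double bond. One bond is made, none is broken, and the double bonds shift along the chain.

Now the reasoning toward the guesses. The forecaster pictured the lone pair on N5 adding to the terminal carbon C6. It reasoned that this is a four-electron closure of a heterodiene and, mistakenly, that such a closure should be orbitally unfavourable when driven by heat; in fact it is thermally allowed in the conrotatory mode. From its premise the forecaster concluded that the chain would have to twist out of its plane, and it expected the barrier to carry that cost. The hydrogens on the reacting atoms were thought to give the barrier no help. The forecaster judged that the open chain should be the more comfortable partner, with its two conjugated imine units, and that the small ring should lie above it in energy. From that it inferred that the transition state should lie toward the product side, with the new bond advanced. On the length of that bond, the forecaster argued that the chain would have to fold sharply before any overlap could appear, so the forming bond should be short for a bond in the making.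

Then we turn to the calculation, geometry first. The path has a single stage, and the saddle point on it carries a single imaginary frequency of 681i cm-1. The calculation places the two closing ends at a C6-N5 distance of 1.99 Å at the transition state, and the ring ends with a C6-N5 distance of 1.49 Å at the product end of the path.

How far has the bonding moved at that point? A word on the yardstick: the bond orders are of Wiberg's kind, in the IAO basis and the charges are IAO charges, at B3LYP-D3(BJ)/def2-SVP. The calculation gives a bond order of 0.55 for C6-N5 at the transition state, and C6-N5 has covered 54% of the way to its product bond order. Along the chain it gives a bond order of 1.36 for C6-N7, a bond order of 1.46 for C3-N7 and a bond order of 1.49 for C3-N5. For the charges on the two ends that meet, we have -0.44 e on N5 at the reactant end of the path and -0.07 e on C6. At the saddle point the calculation finds -0.45 e on N5 at the transition state and 0.03 e on C6.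

Now we need the energies, and for those a convention: what follows is electronic energy at ωB97M-V/def2-TZVP on geometries from B3LYP-D3(BJ)/def2-SVP in the gas phase wherever nothing else is named, with each barrier counted from the minimum at the reactant end of the path. For the climb to the saddle point the calculation gives a barrier of 36.7 kcal/mol in electronic energy above the minimum at the reactant end of the path at ωB97M-V/def2-TZVP//B3LYP-D3(BJ)/def2-SVP in the gas phase. For the ring against the open chain it gives a reaction energy of 9.9 kcal/mol in electronic energy between the minima at the two ends of the path at ωB97M-V/def2-TZVP//B3LYP-D3(BJ)/def2-SVP in the gas phase. How does the barrier look with the other functionals? The answer from the calculation is that on this one geometry the barrier in electronic energy above the minimum at the reactant end of the path in the gas phase comes to 37.2 kcal/mol at B3LYP-D3(BJ)/def2-SVP, 38.2 kcal/mol at M06-2X/def2-TZVP and 36.7 kcal/mol at ωB97M-V/def2-TZVP.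

That leaves the verdicts, which we write on the board item by item. On the height of the climb: the blind forecast of 40.0 kcal/mol for the barrier in electronic energy above the minimum at the reactant end of the path at ωB97M-V/def2-TZVP//B3LYP-D3(BJ)/def2-SVP in the gas phase came out 3.3 kcal/mol too high. On the distance between the closing ends: the blind forecast of 2.00 Å for C6-N5 at the transition state came out 0.01 Å too long, which counts as a hit. On where the saddle point stands along the path: the blind forecast that the transition state would be late does not hold: the saddle point is central.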